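I begin with what is drawn. In `[CH:7]#[C:1][CH2:2][O:5][CH3:6]` the oxygen O5 has two carbon neighbours, C2 and C6. C6 is a methyl carbon, and H6 is one of its hydrogens. C2 is a methylene carbon between O5 and C1. C1 and C7 carry the triple bond, and C7 is the end of the chain, with one hydrogen on it. I note that O5-C2 sits right beside the alkyne. That is the bond I watch.

Two paths leave this one structure. I take path 2 to begin with: `[CH3:6][O:5][CH2:2][C:1]#[CH:7]>>[O:5]=[CH2:6].[CH2:7]=[C:1]=[CH2:2]`. C6-H6 breaks, C7-H6 forms, and O5-C2 breaks in the same step. C6-O5 rises to a double bond. Two molecules stand on the product side, `C=O` and `C=C=C`.

Now path 1: `C[O:5][CH2:2][C:1]#[CH:7]>>C[O:5][CH:7]=[C:1]=[CH2:2]`. O5-C2 breaks and O5-C7 forms. The methyl group stays on O5, and the product is one molecule, `[CH2:2]=[C:1]=[CH:7][O:5]C`. C2-C1 rises to a double bond and C1-C7 drops from a triple to a double bond on both paths. I see the same broken bond on both sides of the fork. The difference lies in what C7 receives: H6 on path 2, O5 on path 1.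

I count the rings next. On path 2 the reacting atoms form a ring of six at the transition state: C6, O5, C2, C1, C7 and H6. On path 1 they form a ring of four: O5, C2, C1 and C7.

What might these two rings do to the barriers? The blind forecaster reasoned that the ring of six would be a cyclic, allowed rearrangement. It thought that the alkyne would need only a small bend there. It argued that the bonds being made should compensate for the bonds being lost. The ring of four was expected to force a nearly linear chain to bend heavily. The forecaster thought that the migrating oxygen would be unable to keep good overlap with both ends at once. It judged that a split into separate fragments would be very costly as well. The forecaster expected that path 2 would have the lower barrier. It also guessed a size for the gap between the two.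

The level is ωB97M-V/def2-TZVP//B3LYP-D3(BJ)/def2-SVP in the gas phase and the energies are given in electronic energy, unless something else is named; a barrier is counted from the minimum at the reactant end of the path. The blind forecast that path 2 would have the lower barrier holds: the barrier in electronic energy above the minimum at the reactant end of the path at ωB97M-V/def2-TZVP//B3LYP-D3(BJ)/def2-SVP in the gas phase on path 2, 50.1 kcal/mol, is lower than that on path 1, 67.4 kcal/mol.

Now the gap. The blind forecast of 22.0 kcal/mol for the gap by which path 2 would lie below the other, both barriers taken in electronic energy above the minimum at the reactant end of the path at ωB97M-V/def2-TZVP//B3LYP-D3(BJ)/def2-SVP in the gas phase, came out 4.7 kcal/mol too large.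

I want to see the saddle points themselves. Bond orders are Wiberg bond orders in the IAO basis and charges are IAO charges, at B3LYP-D3(BJ)/def2-SVP.

I go back to path 2. The hydrogen stands between its two carbons: C7-H6 at the transition state of path 2, 1.34 Å, and C6-H6, 1.37 Å, are about the same. The optimised structure has O5-C2 at 1.81 Å at the transition state of path 2. How far has each of these bonds come? C7-H6, C6-H6 and O5-C2 are about equally far along at the transition state of path 2. I read the atoms of the breaking bond and the receiving carbon next, and they carry O5 with a charge of -0.39 e at the transition state of path 2, C2 with a charge of -0.12 e and C7 with a charge of -0.24 e.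

Then path 1. Its saddle point has O5-C7 at 1.66 Å and O5-C2 at 1.72 Å at the transition state of path 1. I take the same three atoms here, and they carry O5 with a charge of -0.31 e, C2 with a charge of -0.01 e and C7 with a charge of -0.06 e.

Where do the two saddle points stand along their paths? The transition state is central in both paths.

I can now commit to the comparison. Path 2 is favoured over path 1, of the paths computed. The barrier in electronic energy above the minimum at the reactant end of the path at ωB97M-V/def2-TZVP//B3LYP-D3(BJ)/def2-SVP in the gas phase of path 2 lies 17.3 kcal/mol below that of path 1.

What about the two ends of each path? The reaction energy in electronic energy between the minima at the two ends of the path at ωB97M-V/def2-TZVP//B3LYP-D3(BJ)/def2-SVP in the gas phase on path 1, -5.1 kcal/mol, is lower than that on path 2, 2.8 kcal/mol.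

One check remains, on the method that gave the geometries. Path 2 comes to a barrier of 43.3 kcal/mol in electronic energy above the minimum at the reactant end of the path at B3LYP-D3(BJ)/def2-SVP in the gas phase on path 2. Path 1 comes to a barrier of 67.4 kcal/mol in electronic energy above the minimum at the reactant end of the path at B3LYP-D3(BJ)/def2-SVP in the gas phase on path 1.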